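`O=[C:1]1[CH:9]=[C:3](c2ccccc2)[C@@H:6]1C(F)(F)F>>O=[C:1]=[CH:9]/[C:3](c1ccccc1)=[CH:6]\C(F)(F)F`

`COC[C@H:6]1[C:1](=O)[CH:9]=[C:3]1c1ccccc1>>COC/[CH:6]=[C:3](/c1ccccc1)[CH:9]=[C:1]=O`

The pair shown is made of two reactions of a single class: from left to right as drawn, an electrocyclic ring opening of a cyclobutenone to a vinylketene each time.

The single change between the two structures is the group on C6: a trifluoromethyl group in the trifluoromethyl member, a methoxymethyl group in the methoxymethyl member. The left-hand side of each reaction is a cyclobutenone, a four-membered carbon ring that holds a ketone and an alkene and carries a phenyl group on the alkene. Around this ring, C1 bears the carbonyl oxygen, C9 a hydrogen, C3 the phenyl group, and C6 a hydrogen and the changed group; C6 is bonded to C1 and to C3. The right-hand side of each reaction is an open-chain vinylketene. The bond changes are the same for both members. C1-C6 breaks, which opens the ring. C1-C9 rises to a double bond, C3-C6 rises to a double bond, and C9-C3 drops to a single bond. On the right-hand side, C1 carries two double bonds, one to the oxygen and one to C9. The changed group sits directly on C6 on both sides, so it stands on an atom whose bonds change: on the left-hand side on an end of C1-C6, on the right-hand side on the alkene carbon at the end of the chain opposite the ketene. In the trifluoromethyl member, the carbon attached to C6 bears three fluorine atoms; in the methoxymethyl member, it is a methylene carbon bearing a methoxy group.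

Lower means more negative or less positive, and a lower member is named only where the two differ by more than 1.0 kcal/mol; either member's reaction energy is a difference between the reactant and the product, each at its lowest located minimum: right-hand side less left-hand side; what is compared throughout is the electronic reaction energy at B3LYP-D3(BJ)/def2-SVP; structures are not part of the comparison: reactants and products are the gas-phase ones in both media. The reaction energies in the gas phase are 0.9 kcal/mol (the trifluoromethyl member) and 2.5 kcal/mol (the methoxymethyl member): a difference of 1.6 kcal/mol, and the trifluoromethyl member lies lower. In a conductor-like polarizable continuum model of acetonitrile the trifluoromethyl member shows a reaction energy of 3.5 kcal/mol, the methoxymethyl member one of 4.4 kcal/mol: too close to call, the difference being 0.9 kcal/mol. The methoxymethyl member's reaction energy less the trifluoromethyl member's equals the energy of an exchange on paper, in which the methoxymethyl member's reaction runs forwards and the trifluoromethyl member's backwards. Between the gas phase and the conductor-like model of acetonitrile the shifts in reaction energy are +2.6 kcal/mol for the trifluoromethyl member, +1.9 kcal/mol for the methoxymethyl member; the difference between the two changes by 0.7 kcal/mol, from +1.6 kcal/mol to +0.9 kcal/mol. Within the class (275 counted pairs from 256 reactions), the median shift of a reaction energy is 1.8 kcal/mol in size, the median change of a difference 0.5 kcal/mol; eight in ten differences change by 1.0 kcal/mol or less; of 198 pairs with a lower member in the gas phase, that member is still the lower in the conductor-like model of acetonitrile in 184, the other one in none, and the call is too close in 14; this pair is part of that count. In the case of one more pair from this class, the difference in the conductor-like model of acetonitrile can be put equal to the one in the gas phase, a rule that is off by 1.0 kcal/mol or less eight times out of ten; of the 198 ranked pairs the ranking survives in 184; single reaction energies are shifted at least twice as much, 1.8 kcal/mol against 0.5 kcal/mol in the median; the accuracy of the continuum model is not what these counts test. This pair: a change of 0.7 kcal/mol in the difference, within the 1.0 kcal/mol that covers eight pairs in ten; the trifluoromethyl member lies lower in the gas phase, while in the conductor-like model of acetonitrile no lower member can be named.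

How often such an estimate holds was counted on some computed cases of the class; for further cases it may hold less often.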